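I start with what sits where. `[CH:5]#[N+:7][NH-:4]` is a chain of three atoms: C5 at one end with a single hydrogen, N7 in the middle with the plus charge, and N4 at the other end with a hydrogen and the minus charge. Its partner, `COC(=O)c1ccc([C:9]#[CH:1])cc1`, is an alkyne with two different ends. C1 carries only a hydrogen. C9 carries the benzene ring, and the methyl ester group stands on the opposite corner of that ring.

Each end of the chain has to bond to an alkyne carbon, and the two molecules close to a ring of five atoms. There are two ways to pair them up. One pairing is `[CH:5]#[N+:7][NH-:4].COC(=O)c1ccc([C:9]#[CH:1])cc1>>COC(=O)c1ccc(-[c:9]2[nH:4][n:7][cH:5][cH:1]2)cc1`: C5-C1 forms and N4-C9 forms, and the substituted carbon, C9, ends up bonded to nitrogen. That is the substituted carbon at nitrogen path. The other pairing is `[CH:5]#[N+:7][NH-:4].COC(=O)c1ccc([C:9]#[CH:1])cc1>>COC(=O)c1ccc(-[c:9]2[cH:5][n:7][nH:4][cH:1]2)cc1`: C5-C9 forms and N4-C1 forms, and C9 ends up bonded to carbon. That is the substituted carbon at carbon path.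

As someone who has to make one of these two rings, I want three answers. How high is the barrier on each path? How evenly do the two new bonds come in on each? Where does the charge sit on the alkyne carbons at the transition state?

The ground rules for energies come here: unless something else is named, barriers are counted from the separated molecules and given in electronic energy, in the gas phase, at ωB97M-V/def2-TZVP//B3LYP-D3(BJ)/def2-SVP. For bonds and atoms, the bond orders are of Wiberg's kind, in the IAO basis and the charges are IAO charges, at B3LYP-D3(BJ)/def2-SVP.

At the transition state the reacting atoms form a ring of five atoms on each path. The two barriers are what I look at next. The barrier in electronic energy above the separated molecules at ωB97M-V/def2-TZVP//B3LYP-D3(BJ)/def2-SVP in the gas phase on the substituted carbon at nitrogen path, 8.4 kcal/mol, and that on the substituted carbon at carbon path, 9.3 kcal/mol, are about the same. Side by side, the barrier in electronic energy above the separated molecules at ωB97M-V/def2-TZVP//B3LYP-D3(BJ)/def2-SVP in the gas phase of the substituted carbon at carbon path and that of the substituted carbon at nitrogen path lie 0.9 kcal/mol apart, which counts as about the same. Asked to pick one of the two, the calculation answers that the substituted carbon at nitrogen path and the substituted carbon at carbon path lie too close to name a winner.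

Now the transition states themselves. Two things they share: the transition state is early in both paths, and the two paths are about the same in the mean share of their change in bond order that the two forming bonds have made, the charge on C5 and the charge on N4, all at the transition state.

The contrast begins with how evenly the new bonds are built. The synchronicity at the transition state of the substituted carbon at carbon path, 1.00, is larger than that at the transition state of the substituted carbon at nitrogen path, 0.81. Bond by bond, C5-C9 and N4-C1 are about equally far along at the transition state of the substituted carbon at carbon path.

The alkyne carbons give the next contrast. The optimised structure has C1 with a charge of -0.22 e at the transition state of the substituted carbon at nitrogen path and C9 with a charge of -0.03 e. The other saddle point shows C9 with a charge of -0.06 e at the transition state of the substituted carbon at carbon path and C1 with a charge of -0.19 e.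

And the two products? The reaction energy in electronic energy between the separate, relaxed molecules of the two sides at ωB97M-V/def2-TZVP//B3LYP-D3(BJ)/def2-SVP in the gas phase on the substituted carbon at nitrogen path, -111.6 kcal/mol, and that on the substituted carbon at carbon path, -111.0 kcal/mol, are about the same. A second pair of barriers stands beside the first: the barrier in electronic energy above the separated molecules at B3LYP-D3(BJ)/def2-SVP in the gas phase on the substituted carbon at nitrogen path, 5.0 kcal/mol, is lower than that on the substituted carbon at carbon path, 6.7 kcal/mol.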